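I start with what is drawn. The reactant is `CC(O)N=C=O`, with labels `C[CH:8](O)[N:5]=[C:9]=O`. C8 is a saturated carbon. It carries a methyl group, a hydroxyl group, the hydrogen H8 and the nitrogen N5. N5 is doubly bonded to C9, and C9 is doubly bonded to its oxygen. The product is `C[C:8]1(O)[NH:5][C:9]1=O`, a ring of three atoms made of C8, C9 and N5, with the carbonyl oxygen still on C9 and the former H8 now on N5.

I list what must happen. C8-C9 forms. N5-H8 forms. C8-H8 breaks. The reacting atoms C8, H8, N5 and C9 make a ring of four atoms at the transition state.

Now what one would expect from the structures alone. The forecaster reasoned that C9 would swing back toward C8 while H8 migrates to N5. The forecaster thought that the hydroxyl and methyl groups should support C8 as its hydrogen leaves. It reasoned that H8 must leave C8 to free that carbon for bonding, so C8-H8 should change before N5-H8. The forecaster judged the small cyclic product to be costly, so the transition state should be late. The forecaster argued that a four-center shift joined to ring closure should demand a large climb. It thought that the whole motion is coupled, so the path should run in one stage.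

I move to the calculation and walk the path from the reactant end. Two conventions come before any value. On energies, what follows is electronic energy at B3LYP-D3(BJ)/def2-SVP in the gas phase wherever nothing else is named, with each barrier counted from the minimum at the reactant end of the path. On bonding, the bond orders are of Wiberg's kind, in the IAO basis.

I stop in the middle of the stretch and look at the three bonds side by side. There, at 49% of the stretch of the path in which the bonds change the electronic energy at B3LYP-D3(BJ)/def2-SVP in the gas phase is 70.1 kcal/mol above the minimum at the reactant end of the path, with C8-C9 at 1.70 Å (bond order 0.48), N5-H8 at 1.81 Å (0.04), C8-H8 at 1.09 Å (0.84).

Where does the top lie? The calculation answers that the transition state comes at 75% of the stretch of the path in which the bonds change. I commit to the sequence question for the carbon-carbon bond and the hydrogen's new bond: along the path C8-C9 changes before N5-H8. For the old bond to hydrogen, along the path C8-H8 lags behind C8-C9.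

How high is the top? The path's own value is an 85.7 kcal/mol barrier in electronic energy above the minimum at the reactant end of the path at B3LYP-D3(BJ)/def2-SVP in the gas phase. On the same geometry the second method gives an 83.3 kcal/mol barrier in electronic energy above the minimum at the reactant end of the path at ωB97M-V/def2-TZVP//B3LYP-D3(BJ)/def2-SVP in the gas phase.

Beyond the top I want to see where H8 sits. Close to the product end, at 96% of the stretch of the path in which the bonds change the electronic energy at B3LYP-D3(BJ)/def2-SVP in the gas phase is 73.1 kcal/mol above the minimum at the reactant end of the path, with C8-C9 at 1.47 Å (bond order 0.90), N5-H8 at 1.07 Å (0.75), C8-H8 at 1.55 Å (0.14).

Now I settle accounts, one item at a time. On the height, the blind forecast of 65.0 kcal/mol for the barrier in electronic energy above the minimum at the reactant end of the path at B3LYP-D3(BJ)/def2-SVP in the gas phase came out 20.7 kcal/mol too low. The blind forecast that the transition state would be late does not hold: judged by how far the bond changes have come, the transition state is central. As for the two bonds to H8, the forecast that C8-H8 would change before N5-H8 along the path stays open: the calculation does not settle it. Concerning the number of stages, the forecast that the path would run in one stage holds: the path runs in one stage.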